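What can be read off the drawing before any energy is asked for? The reaction is `Cl[c:3]1o[cH:4][cH:7][cH:6]1.Clc1ccccc1[CH:9]=[O:8]>>Clc1ccccc1[C@H:9]1[C@:3]2(Cl)O[C@@H:4]([CH:7]=[CH:6]2)[O:8]1`. The ring of `Cl[c:3]1[cH:6][cH:7][cH:4]o1` carries a chlorine on C3, an atom that gains a bond, and C4 at its other end carries only hydrogen. The aldehyde `[O:8]=[CH:9]c1ccccc1Cl` brings C9 and O8, and the 2-chlorophenyl group stands directly on C9. C3-C9 forms, C4-O8 forms, and the oxygen-bridged product `Clc1ccccc1[C@@H:9]1[O:8][C@@H:4]2[CH:7]=[CH:6][C@@:3]1(Cl)O2` results. The other member changes one thing: its aldehyde is `COC([CH:9]=[O:8])OC`, with the dimethoxymethyl group on the same C9. The change sits on a reacting atom itself, and everything else in the two reactions is alike. In both members the path followed is endo, and the reacting atoms form a ring of six atoms.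

What should such a change do to the barrier? The forecaster reasoned that the two oxygens of the acetal carbon would withdraw electron density and make C9 a better acceptor. It reasoned that the 2-chlorophenyl group would conjugate with the carbonyl and stabilize the aldehyde before reaction. It expected the dimethoxymethyl member to have the lower barrier, and it guessed a definite size for the gap.

Here the level is ωB97M-V/def2-TZVP//B3LYP-D3(BJ)/def2-SVP in the gas phase, energies are told in electronic energy and a barrier is measured from the separated molecules, save where something else is named. On the order of the two members, the blind forecast that the dimethoxymethyl member would have the lower barrier holds: the barrier in electronic energy above the separated molecules at ωB97M-V/def2-TZVP//B3LYP-D3(BJ)/def2-SVP in the gas phase for the 2-chlorophenyl member, 23.6 kcal/mol, is higher than that for the dimethoxymethyl member, 21.4 kcal/mol. The blind forecast of 2.5 kcal/mol for the gap by which the dimethoxymethyl member would lie below the other, both barriers taken in electronic energy above the separated molecules at ωB97M-V/def2-TZVP//B3LYP-D3(BJ)/def2-SVP in the gas phase, came out 0.3 kcal/mol too large, which counts as a hit. Stated from one member to the other, the barrier in electronic energy above the separated molecules at ωB97M-V/def2-TZVP//B3LYP-D3(BJ)/def2-SVP in the gas phase of the dimethoxymethyl member lies 2.2 kcal/mol below that of the 2-chlorophenyl member.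

A difference in barriers alone leaves open what happens at the reacting atoms. What has to be known next is how each transition state is built. The exchanged group stands on C9. The bond to ask about is C3-C9, and then C4-O8, at the oxygen of the same carbonyl. The charges are IAO charges and the bond orders are of Wiberg's kind, in the IAO basis, at B3LYP-D3(BJ)/def2-SVP. How far have these bonds come in each member, and has the charge on any of the four reacting atoms moved with the group? The two members are about the same in the mean share of their change in bond order that the two forming bonds have made, the charge on C3, the charge on C4, the charge on C9 and the charge on O8, all at the transition state. A mean over two bonds leaves one question open: how evenly do they change? The synchronicity at the transition state of the 2-chlorophenyl member, 0.92, is larger than that at the transition state of the dimethoxymethyl member, 0.82. Where on the path does each saddle point stand? The transition state is central in both members. And where does the step end, once both bonds are made? In the calculation, the reaction energy in electronic energy between the separate, relaxed molecules of the two sides at ωB97M-V/def2-TZVP//B3LYP-D3(BJ)/def2-SVP in the gas phase for the 2-chlorophenyl member, 1.0 kcal/mol, is higher than that for the dimethoxymethyl member, -2.2 kcal/mol. One question is left: does the gap between the members hang on the level used for the energies? The energies at the level that produced the geometries are there to check. The barrier in electronic energy above the separated molecules at B3LYP-D3(BJ)/def2-SVP in the gas phase for the dimethoxymethyl member, 19.8 kcal/mol, is lower than that for the 2-chlorophenyl member, 22.6 kcal/mol.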